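The task is to trace the path on which the two molecules below join into one ring, and to say where the transition state lies and how high the barrier stands.

At the reactant end of the path stand `Fc1ccccc1[C:7]#[N+:8][O-:5]` and `COC[C:4]#[CH:2]`, and the product as drawn is `COC[c:4]1[c:7](-c2ccccc2F)[n:8][o:5][cH:2]1`. The step drawn here, read from left to right, is a 1,3-dipolar cycloaddition of a nitrile oxide to an alkyne.

In the nitrile oxide, C7 carries the fluorophenyl group and is triply bonded to N8. N8 holds a formal positive charge and is bonded to O5, which holds a formal negative charge and has N8 as its only bonded neighbour. In the alkyne, C4 and C2 share a triple bond. C2 is the terminal carbon and bears a hydrogen, and C4 bears the methoxymethyl group.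

In the drawn product, C4, C7, N8, O5 and C2 make up a ring of five atoms. The fluorophenyl group stands on C7 and the methoxymethyl group on C4. Two bonds form, C7-C4 and O5-C2, and each joins an atom of the nitrile oxide to an atom of the alkyne. C2, with its hydrogen, ends up next to O5, and C4, with its methoxymethyl group, ends up next to C7. The bonds C7-N8, N8-O5 and C4-C2 stand on both sides of the arrow, and all three lie in the ring on the right.

Unless something else is named, an energy here is an electronic energy at B3LYP-D3(BJ)/def2-SVP in the gas phase, and a barrier is counted from the complex of the two partners. The bond orders are of Wiberg's kind, in the IAO basis.

On the climb, the atoms to watch are C7, C4, O5 and C2: 25% of the way along the stretch of the path in which the bonds change the electronic energy at B3LYP-D3(BJ)/def2-SVP in the gas phase lies 17.5 kcal/mol above the complex of the two partners; C7-C4 measures 2.30 Å (bond order 0.24), O5-C2 measures 2.24 Å (0.22).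

Where does the transition state lie? The transition state is reached at 27% of the stretch of the path in which the bonds change.

How high is the barrier? The calculation gives a barrier of 17.5 kcal/mol at B3LYP-D3(BJ)/def2-SVP in the gas phase, in electronic energy, above the complex of the two partners. Next to it stands a barrier of 20.0 kcal/mol at ωB97M-V/def2-TZVP//B3LYP-D3(BJ)/def2-SVP in the gas phase, in electronic energy, above the complex of the two partners.

How far have the bond changes come at the transition state? Judged by how far the bond changes have come at the transition state, 20% on average (under 40% early, over 60% late), the transition state is early; the per cent of the stretch says where it lies on the way, which is another measure.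

The path has a single stage.

Then look once more at C7, C4, O5 and C2: 75% of the way along the stretch of the path in which the bonds change the electronic energy at B3LYP-D3(BJ)/def2-SVP in the gas phase lies 26.6 kcal/mol below the complex of the two partners; C7-C4 measures 1.71 Å (bond order 0.94), O5-C2 measures 1.73 Å (0.83).

The point at 75% of that stretch is not the path's end: its energy stands 46.0 kcal/mol above the minimum at the product end of the path. The step comes with a reaction energy of -72.6 kcal/mol at B3LYP-D3(BJ)/def2-SVP in the gas phase, in electronic energy, between the minima at the two ends of the path.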